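`O[C@@H]1[C@@H]2C[N:3]2[CH2:6]1`

A: Two bonds change. C6-H6 breaks and N3-H6 forms. The reactant is `O[C@H]1CN2C[C@@H]12`, with labels `O[C@@H]1[C@@H]2C[N:3]2[CH2:6]1`, and the product is `O[C@@H]1[C@@H]2C[NH+:3]2[CH-:6]1`. C6 and N3 are bonded to each other, so the hydrogen moves between neighbours, and the reacting atoms form a ring of three atoms.

B: What do the drawn structures tell you about charge?

A: The reactant is drawn neutral. In the product N3 bears a formal positive charge and C6 a formal negative one, on adjacent atoms. The hydroxyl group and both rings are drawn the same on both sides.

B: Suppose somebody sees only that much. How would the reasoning go?

A: The forecaster reasoned that a neutral amine turning into a species with charges separated across one bond should end up high in energy in the gas phase. With nothing at hand to relay the hydrogen, it would have to cross a three-centre arrangement with an acute angle and poor overlap, and shifts of this kind were expected to be costly. The forecaster also expected the small ring at N3 to leave the lone pair of the nitrogen a reluctant taker of the hydrogen, pushing the cost toward the upper end of the usual range. The hydroxyl group on the neighbouring carbon was expected to help the developing carbanion only weakly.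

B: And the look of the saddle point?

A: From the expected climb to the product, the forecaster argued that the transition state should look like the product: the bond from carbon to hydrogen should be stretched well past its normal length, and the bond from nitrogen to hydrogen should already be fairly short.

B: Then the geometry. What does the calculation give?

A: Geometry and frequencies come from B3LYP-D3(BJ)/def2-SVP in the gas phase. The starting point has C6-H6 at 1.10 Å at the reactant end of the path. The saddle point shows N3-H6 at 1.12 Å and C6-H6 at 1.54 Å at the transition state, and the far minimum has N3-H6 at 1.02 Å at the product end of the path.

B: Is it one saddle point with the right motion?

A: It has a single imaginary frequency of 1519i cm-1, and the path runs in one stage. Within that mode, C6-H6 makes up 79% of the motion in the imaginary mode.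

B: Bond orders?

A: At this level, the Wiberg bond order (IAO basis) of C6-H6 at the transition state, 0.29, is smaller than that of N3-H6, 0.58. The calculation also gives a mean progress of 68% over the two forming and breaking bonds (by Wiberg bond order) at the transition state.

B: Does charge build up on the carbon?

A: The calculation starts with C6 carrying an IAO charge of -0.16 e at the reactant end of the path and finds C6 carrying an IAO charge of -0.41 e at the transition state.

B: Now the energy.

A: This level of theory gives a barrier of 86.7 kcal/mol in electronic energy above the minimum at the reactant end of the path at B3LYP/def2-SVP//B3LYP-D3(BJ)/def2-SVP in the gas phase. The step ends with a reaction energy of 58.7 kcal/mol in electronic energy between the minima at the two ends of the path at B3LYP/def2-SVP//B3LYP-D3(BJ)/def2-SVP in the gas phase.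

B: Then the verdicts, item by item. The barrier?

A: On the energy, the blind forecast of 68.0 kcal/mol for the barrier in electronic energy above the minimum at the reactant end of the path at B3LYP/def2-SVP//B3LYP-D3(BJ)/def2-SVP in the gas phase came out 18.7 kcal/mol too low.

B: The position along the path?

A: There, the blind forecast that the transition state would be late holds: this is a late transition state.

B: The forming bond?

A: For its length, the blind forecast of 1.25 Å for N3-H6 at the transition state came out 0.13 Å too long, which counts as a hit.

B: And the breaking one?

A: For that one, the forecast of 1.45 Å for C6-H6 came out 0.09 Å too short, which counts as a hit.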